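The bonds to make and break, read by their atom labels, come straight from the drawing: `C[C:1]([C:7](O)=[CH2:3])=[C:9](N)N>>C[C@:1]12[CH2:3][C:7]1(O)[C:9]2(N)N`. Sorted by what happens to the bonds, this step stands with steps that start from one molecule, from a public data set, recomputed alike, in which likewise two carbon-carbon bonds form and two carbon-carbon double bonds become single bonds. The sorting looks at the changing bonds and at which of them share an atom, at nothing beyond in the molecule; the members hold up to 9 non-hydrogen atoms. The bonds to make are C9-C7 and C1-C3, while C9-C1 and C7-C3 each drops to a single bond. The starting material `[CH2:3]=[C:7](O)[C:1](C)=[C:9](N)N` is an open-chain diene, its four carbons in the row C3, C7, C1, C9, with a double bond at each end of the row. C3 is a methylene end with two hydrogens. C7 carries a hydroxyl group, and the C7-C3 double bond is that of an enol. C1 carries a methyl group. C9 carries two amino groups on the one carbon. All four reacting atoms belong to that row, and the new bonds join atoms that stand two places apart in it. The product `C[C@:1]12[CH2:3][C:7]1(O)[C:9]2(N)N` is a bicyclobutane, two fused three-membered rings, one of C1, C3 and C7, the other of C1, C7 and C9. In it C1 bears the methyl group and three ring carbons, C7 the hydroxyl group and three ring carbons, C9 the two amino groups and two ring carbons, and C3 its two hydrogens and two ring carbons. Gas phase, electronic energies, barriers from the minimum at the reactant end of the path; the geometries come from B3LYP-D3(BJ)/def2-SVP. Between B3LYP/def2-SVP and B3LYP-D3(BJ)/def2-SVP this step's barrier moves by +0.2 kcal/mol: from 83.0 kcal/mol to 83.2 kcal/mol. The 53 steps of its class computed alike show -0.3 kcal/mol in the median for that change, eight of ten between -1.6 kcal/mol and +0.1 kcal/mol: this step lies over the upper end of that span. A small median move, -0.3 kcal/mol: the allowance is what to mind; take the barrier at B3LYP/def2-SVP of a next step computed alike and add the median of its class; the barrier at B3LYP-D3(BJ)/def2-SVP should lie within 1.3 kcal/mol of that: of the steps counted, eight of ten or more bear that out. If nothing is added, this step's barrier at B3LYP/def2-SVP is 0.2 kcal/mol off the one at B3LYP-D3(BJ)/def2-SVP; once the median is added the distance is 0.5 kcal/mol (the sum: 82.7 kcal/mol): within the allowance; here the barrier at B3LYP/def2-SVP taken as it is lies nearer than the sum; the allowance is the greater distance from the median to an end of the span, so a step past the end nearer the median may still lie within it. This step belongs to the 53 steps counted.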